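`N[C:6]1(O)[C:3](=O)[O:7][CH2:5]1`

At the saddle point of this step the reacting atoms C6, C3, O7 and C5 form a ring of four atoms, and the reaction as drawn is `N[C:6]1(O)[C:3](=O)[O:7][CH2:5]1>>N[C:6](O)=[CH2:5].O=[C:3]=[O:7]`. The bonds that change in this step: a carbon-carbon bond breaks, a carbon-oxygen bond breaks, a carbon-carbon single bond becomes a double bond and a carbon-oxygen single bond becomes a double bond; the members of its class, steps that start from one molecule, drawn from two public data sets and recomputed here, share this pattern. For the class it counts which bonds change and which of them share an atom, nothing else in the molecule; no member has more than 9 non-hydrogen atoms. The reactant `N[C:6]1(O)[CH2:5][O:7][C:3]1=O` is a lactone in a four-membered ring: the ring runs from C6 to the carbonyl carbon C3, on to the ring oxygen O7, to the methylene carbon C5 and back to C6. Beside its two ring bonds, C6 bears an amino group and a hydroxyl group. C3 bears a carbonyl oxygen outside the ring, O7 carries no substituent, and C5 bears two hydrogens. The carbon-carbon bond that breaks is C6-C3 and the carbon-oxygen bond that breaks is C5-O7; these two bonds lie opposite each other in the ring and share no atom. The other two ring bonds change in order: C6-C5 rises to a double bond and C3-O7 rises to a double bond. The reactant comes apart into two molecules. One is `[CH2:5]=[C:6](N)O`, whose new carbon-carbon double bond joins C5, now a methylene end, to C6, which now bears the amino and hydroxyl groups alone. The other is carbon dioxide, `O=[C:3]=[O:7]`, in which C3 now bears two double bonds to oxygen, one of them to O7. The two barriers are taken from the minimum at the reactant end of the path; one level serves throughout, B3LYP-D3(BJ)/def2-SVP, for geometries and harmonic frequencies too; free energies are for an ideal gas at 1 atm, 298.15 K; in this class one molecule passes through the saddle point. To reach a free energy of activation the electronic barrier is corrected for zero-point energy, for thermal enthalpy and, through minus the temperature times its change, for entropy. A correction of -2.7 kcal/mol leads from this step's barrier of 39.9 kcal/mol in electronic energy to 37.2 kcal/mol in free energy. The entropy term alone comes to -0.4 kcal/mol: a single molecule keeps its translation and nearly all its rotation on the way to the saddle point. 90 steps of the class are counted: their median correction is -3.5 kcal/mol, and four of five run from -4.6 kcal/mol to -2.7 kcal/mol; this step's correction lies at the upper end of that range. With 3.5 kcal/mol taken off, the electronic barrier met the barrier in free energy within 1.1 kcal/mol in at least four of five counted steps; the same serves for a further step of the class. Checked on this step itself: 36.4 kcal/mol from the rule, 37.2 kcal/mol from the calculation, a distance of 0.8 kcal/mol, inside the margin.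

How often such an estimate holds was counted on some computed cases of the class; for further cases it may hold less often.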